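`[CH:4]#[N+:8][O-:7].CC(=O)O[C:5]1=[CH:6]CCC1`

Student: If a paper quotes a barrier for this cycloaddition, how far does that number depend on the level at which it was obtained?

Tutor: Start with the ring in which the bonds change. At the saddle point the reacting atoms form a ring of five atoms: C4, N8 and O7 from `[CH:4]#[N+:8][O-:7]`, and C5 and C6 from `CC(=O)O[C:5]1=[CH:6]CCC1`. Read the two molecules as drawn. In the small partner, C4 carries a hydrogen and is joined to N8, which bears a formal positive charge, and N8 is joined to O7, which bears a formal negative charge. In the other partner, C5 and C6 share the double bond of a five-membered carbon ring, and C5 also holds the oxygen of the acetate group. Two bonds form: C4-C5 is a new bond, and O7-C6 is a new bond. In the product `CC(=O)O[C@:5]12CCC[C@H:6]1[O:7][N:8]=[CH:4]2` the carbon ring is kept, and a second ring with oxygen and nitrogen in it shares the C5 and C6 edge.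

All structures, the saddle point and the minima on both sides of it, were optimised at B3LYP-D3(BJ)/def2-SVP in the gas phase. Every other level is a single point on those structures. What does going to each of the other levels do to the barrier, and how high is the barrier at each?

One convention comes before any energy: what follows is electronic energy at B3LYP-D3(BJ)/def2-SVP in the gas phase wherever nothing else is named, with each barrier counted from the separated molecules.

Now the shifts, one level after another. To begin, set against B3LYP-D3(BJ)/def2-SVP, B3LYP/6-31G(d)//B3LYP-D3(BJ)/def2-SVP raises the barrier, counted from the separated molecules, by 5.1 kcal/mol, both in electronic energy in the gas phase. Next, set against B3LYP-D3(BJ)/def2-SVP, PBE0-D3(BJ)/def2-TZVP//B3LYP-D3(BJ)/def2-SVP raises the barrier, counted from the separated molecules, by 2.4 kcal/mol, both in electronic energy in the gas phase. Then, set against B3LYP-D3(BJ)/def2-SVP, M06-2X/def2-TZVP//B3LYP-D3(BJ)/def2-SVP raises the barrier, counted from the separated molecules, by 6.9 kcal/mol, both in electronic energy in the gas phase. For the remaining level, set against B3LYP-D3(BJ)/def2-SVP, ωB97X-D/def2-TZVP//B3LYP-D3(BJ)/def2-SVP raises the barrier, counted from the separated molecules, by 6.6 kcal/mol, both in electronic energy in the gas phase.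

With the shifts in hand, turn to the barriers themselves. For the geometry's own level the calculation finds a 10.3 kcal/mol barrier in electronic energy above the separated molecules at B3LYP-D3(BJ)/def2-SVP in the gas phase. The single points then yield a 15.3 kcal/mol barrier in electronic energy above the separated molecules at B3LYP/6-31G(d)//B3LYP-D3(BJ)/def2-SVP in the gas phase. In the same order of levels comes a 12.6 kcal/mol barrier in electronic energy above the separated molecules at PBE0-D3(BJ)/def2-TZVP//B3LYP-D3(BJ)/def2-SVP in the gas phase. The next single point has a 17.2 kcal/mol barrier in electronic energy above the separated molecules at M06-2X/def2-TZVP//B3LYP-D3(BJ)/def2-SVP in the gas phase. The list of barriers closes with a 16.9 kcal/mol barrier in electronic energy above the separated molecules at ωB97X-D/def2-TZVP//B3LYP-D3(BJ)/def2-SVP in the gas phase.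

How does the energy of the whole step come out? At the geometry's own level the computed value is a reaction energy of -45.7 kcal/mol in electronic energy between the separate, relaxed molecules of the two sides at B3LYP-D3(BJ)/def2-SVP in the gas phase. The single points bring a reaction energy of -44.2 kcal/mol in electronic energy between the separate, relaxed molecules of the two sides at B3LYP/6-31G(d)//B3LYP-D3(BJ)/def2-SVP in the gas phase. After that stands a reaction energy of -49.8 kcal/mol in electronic energy between the separate, relaxed molecules of the two sides at PBE0-D3(BJ)/def2-TZVP//B3LYP-D3(BJ)/def2-SVP in the gas phase. Then comes a reaction energy of -49.2 kcal/mol in electronic energy between the separate, relaxed molecules of the two sides at M06-2X/def2-TZVP//B3LYP-D3(BJ)/def2-SVP in the gas phase. The remaining entry is a reaction energy of -48.2 kcal/mol in electronic energy between the separate, relaxed molecules of the two sides at ωB97X-D/def2-TZVP//B3LYP-D3(BJ)/def2-SVP in the gas phase.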